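Which bonds have to be made and broken in `C[C:12]1=[CH:5][CH:3]=[C:2](C(F)(F)F)[CH2:13][CH2:10]1.[CH:7]#[CH:9]>>C[c:12]1[cH:5][cH:3][c:2](C(F)(F)F)[cH:13][cH:10]1.[CH2:7]=[CH2:9]`? H13-C7 and H10-C9 form, while H13-C13 and C10-H10 break. The step drawn here, read from left to right, is a transfer of two hydrogens from a cyclohexadiene to an alkyne, drawn as one step.

What do the two sides contain? On the left, `C[C:12]1=[CH:5][CH:3]=[C:2](C(F)(F)F)[CH2:13][CH2:10]1` is a six-membered ring with a methyl group on C12 and a trifluoromethyl group on C2. C13 and C10 are neighbours in that ring, and each gives up one hydrogen. The two hydrogens end on C7 and C9, the two carbons of `[CH:7]#[CH:9]`. C7 and C9 are joined by a triple bond on the left and by a double bond on the right. The right side holds `Cc1ccc(C(F)(F)F)cc1`, a benzene ring that carries the same two groups, and `C=C`.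

That much the drawing settles. What it leaves open has to be asked plainly: how high is the barrier on the way across, and how far does that number differ from level to level? A barrier here is always a barrier at some level, and the structures behind it have to be named as well. The saddle point and the minima on both sides were optimised at B3LYP-D3(BJ)/def2-SVP, and each other level named below is a single point on those structures. The level is B3LYP-D3(BJ)/def2-SVP in the gas phase, the energies are given in electronic energy and a barrier is counted from the separated molecules, unless something else is named.

Before any barrier is quoted, what has to be known is the size of the change that each other level brings. In electronic energy in the gas phase, the change from B3LYP-D3(BJ)/def2-SVP to B3LYP/6-31G(d)//B3LYP-D3(BJ)/def2-SVP raises the barrier, counted from the separated molecules, by 6.9 kcal/mol. What of the next level? In electronic energy in the gas phase, the change from B3LYP-D3(BJ)/def2-SVP to M06-2X/def2-TZVP//B3LYP-D3(BJ)/def2-SVP raises the barrier, counted from the separated molecules, by 10.5 kcal/mol. And the third? In electronic energy in the gas phase, the change from B3LYP-D3(BJ)/def2-SVP to PBE0-D3(BJ)/def2-TZVP//B3LYP-D3(BJ)/def2-SVP moves the barrier, counted from the separated molecules, by 0.5 kcal/mol: the two values count as about the same.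

Only now do the values themselves have their place: which barriers stand behind those changes? Level after level on the same structures (the saddle point and the minima on both sides, from B3LYP-D3(BJ)/def2-SVP), the barrier in electronic energy above the separated molecules in the gas phase reads 22.3 kcal/mol at B3LYP-D3(BJ)/def2-SVP, 29.2 kcal/mol at B3LYP/6-31G(d), 32.8 kcal/mol at M06-2X/def2-TZVP and 22.8 kcal/mol at PBE0-D3(BJ)/def2-TZVP.

One question remains, and it concerns the two ends of the step alone: how far apart in energy do the two sides lie? The geometry's own level comes with a -51.2 kcal/mol reaction energy in electronic energy between the separate, relaxed molecules of the two sides at B3LYP-D3(BJ)/def2-SVP in the gas phase. Next comes a -53.1 kcal/mol reaction energy in electronic energy between the separate, relaxed molecules of the two sides at B3LYP/6-31G(d)//B3LYP-D3(BJ)/def2-SVP in the gas phase. The third value is a -46.3 kcal/mol reaction energy in electronic energy between the separate, relaxed molecules of the two sides at M06-2X/def2-TZVP//B3LYP-D3(BJ)/def2-SVP in the gas phase. The list closes with a -50.4 kcal/mol reaction energy in electronic energy between the separate, relaxed molecules of the two sides at PBE0-D3(BJ)/def2-TZVP//B3LYP-D3(BJ)/def2-SVP in the gas phase.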